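`c1cccc(c1-c1c2ccccc2[cH:2][c:3]([C:1](=[O:4])[N:7]([CH2:5][CH2:6]CC)[CH3:8])n1)Cl`

A benzene ring is fused to a pyridine ring to give an isoquinoline frame, and a chlorophenyl ring is joined by a single bond to the ring carbon beside the ring nitrogen, its chlorine on the carbon next to the point of attachment. On the other side of that nitrogen, C3 carries the carbonyl carbon C1, which holds O4 and N7, and N7 in turn holds the methyl carbon C8 and a butyl chain that begins at C5 and continues through C6.

`c1cccc(c1-c1c2ccccc2[cH:2][c:3]([C:1](=[O:4])[N:7]([CH2:5][CH2:6]CC)[CH3:8])n1)Cl`

Read from the drawing, the moving part is C1-N7, the link between the carbonyl carbon and the amide nitrogen. What happens here is a rotation around the carbon-nitrogen bond in a tertiary amide. C5 and C8 trade places: C5 is on the side of O4 at the outset, C8 at the finish. OrbMol v2 (a neural network potential) gave structures and energies.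

The forecast came first, from a note on the starting form, the drawing and the kind of step, with no number to hand, and it began from the partial double-bond character of C1-N7, which the forecaster took to be lost as the turn broke the overlap between the nitrogen lone pair and the carbonyl, leaving a substantial barrier. Yet the forecaster judged this a crowded tertiary amide whose ring on C1 competed weakly for the carbonyl's conjugation and whose planar ground state was already raised by strain, which argued for somewhat less than in a simple aliphatic amide. The electron-poor isoquinoline, it reasoned, demanded more donation from nitrogen and pushed slightly the other way, while the gas phase offered nothing to stabilise the polar planar form, and the barrier was held to be moderate. For the two ends, the forecaster noted that the methyl C8 began beside the ring with the butyl chain beside O4, whereas C5 ended beside the ring, next to the edge at C2 or the ring nitrogen, depending on the ring's tilt. The chain could turn its tail away and its polarisability offered some dispersion contact with the ring, while the distant chlorophenyl group hardly mattered, and the end was judged slightly higher than the start. At the saddle point, the forecaster pictured the nitrogen pyramidalising and giving up its donation, with C1-N7 stretching toward a single bond.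

The calculation takes up the same questions: the barrier, the balance of the ends and the axis at the top. Barriers count from the starting minimum, in gas-phase electronic energy. The turn about C1-N7 carries a barrier of 16.2 kcal/mol. The barrier rests on a single initial conformer. For the barrier the forecast was 15.0 kcal/mol, 1.2 kcal/mol too low. The finish faces 15.0 kcal/mol for the reverse step. Counted from the start, the final form is 1.2 kcal/mol higher. The guess for end minus start, 0.3 kcal/mol, was 0.9 kcal/mol too low. OrbMol v2 approximates ωB97M-V/def2-TZVPD.

The geometry runs through the same three points. At the top C1-N7 reads 1.43 Å; it is 1.35 Å at the outset and 1.36 Å at the finish. The guess for the axis at the saddle point, 1.45 Å, proved 0.02 Å too long. At the top the angle sum at N7 comes to about 330°; it is 360° at the outset and 357° at the finish. At the top both groups on N7 lean toward O4, one on each face of the carbonyl plane. At the top the torsion angle O4-C1-N7-C5 comes to 74°; it is about 10° at the outset and about 160° at the finish. The torsion O4-C1-N7-C8 is about -170° at the outset, -47° at the top and about 0° at the finish. The group joined through C5-N7 turns as well. The torsion angle C6-C5-N7-C8 reads -174° at the top, against about -105° at the outset and about -95° at the finish. A turn about C1-C3 comes with the motion. The tilt about C1-C3, counted from flat, is about 35° at the outset, about 35° at the top and about 30° at the finish. At the outset C1-C3 is 1.51 Å, at the top 1.50 Å, at the finish 1.51 Å. Only one of the two paths over the top was followed.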